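`O=C[C:2]#[N+:7][S-:4].CC(C)(C)[C:8]#[CH:5]`

The bonds to be made are C2-C5 and S4-C8, in the reaction drawn as `O=C[C:2]#[N+:7][S-:4].CC(C)(C)[C:8]#[CH:5]>>CC(C)(C)[c:8]1[s:4][n:7][c:2](C=O)[cH:5]1`.

The step drawn here, read from left to right, is a 1,3-dipolar cycloaddition of a nitrile sulfide to an alkyne.

What are the two molecules on the left? One is the nitrile sulfide, a chain of C2, N7 and S4. C2-N7 is a triple bond, N7 has a formal plus charge and S4 a formal minus charge. C2 carries a formyl group. The other molecule is the alkyne, with C5-C8 as its triple bond. C5 is the terminal carbon and carries one hydrogen, and C8 carries a tert-butyl group.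

What stands on the right? There is one molecule, an uncharged five-membered ring of S4, N7, C2, C5 and C8, in which sulfur and nitrogen are neighbours.

Which end of the alkyne meets which end of the nitrile sulfide? C2-C5 is the new bond at the hydrogen-bearing end of the alkyne, and S4-C8 is the new bond at the other end.

Is any bond gone? None is gone outright. C2-N7 and C5-C8, triple on the left, are ring bonds on the right.

The geometries come from B3LYP-D3(BJ)/def2-SVP and stay the same at both levels; reaction energies are differences between the separate, relaxed molecules of the two sides; the energies are electronic, in the gas phase.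

For this step the calculation gives a reaction energy of -88.1 kcal/mol at B3LYP-D3(BJ)/def2-SVP and of -85.1 kcal/mol at B3LYP-D3(BJ)/def2-TZVP: the reaction energy shifts by +3.0 kcal/mol.

In this class, with 396 steps counted, shifts run from +1.8 kcal/mol to +4.3 kcal/mol in eight cases of ten, with a median of +3.0 kcal/mol; among those counted, this step lies inside that span.

With a further step of this class in hand, add 3.0 kcal/mol to the value at B3LYP-D3(BJ)/def2-SVP, and the result estimates its reaction energy at B3LYP-D3(BJ)/def2-TZVP, allowing 1.3 kcal/mol, as far as that span reaches from the median; such a margin covers the move from one level to the other and says nothing of the error left at the second.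

Worked on this step, -88.1 kcal/mol plus 3.0 kcal/mol makes -85.1 kcal/mol: the value at B3LYP-D3(BJ)/def2-TZVP, to the tenth. This step's reaction energy is better taken from ωB97M-V/def2-TZVP, which on the same geometries gives -95.2 kcal/mol.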